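`CC(=O)c1ccc([C:7]#[C:5][CH2:8][O:9][S@@:3](C)=O)cc1>>CC(=O)c1ccc([C:7](=[C:5]=[CH2:8])[S@:3](C)(=O)=[O:9])cc1`

`C[S@:3](=O)[O:9][CH2:8][C:5]#[C:7]c1ccccc1>>C[S@:3](=O)(=[O:9])[C:7](c1ccccc1)=[C:5]=[CH2:8]`

Each of the two reactions drawn here, read from left to right, is a [2,3] rearrangement of a propargyl sulfinate to an allenyl sulfone.

The 4-acetylphenyl member and the phenyl member share one reacting core. Sulfur S3 carries a methyl group and a doubly bonded oxygen, and its single bond to O9 links it to the methylene carbon C8. C8 is attached to C5, and C5 and C7 are the two alkyne carbons. C7 bears the aryl group.

The bond changes are the same in both members: C7-S3 forms and C8-O9 breaks. S3, O9, C8, C5 and C7 make up the ring of five atoms at the transition state. As drawn, C5-C8 rises to a double bond, O9-S3 rises to a double bond, and C7-C5 goes from triple to double.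

The one change is the group on C7. In the phenyl member it is a plain phenyl ring. In the 4-acetylphenyl member the same ring carries an acetyl group on the ring carbon opposite the one bonded to C7. So the varied aryl group sits directly on C7, an atom that gains a bond, while the acetyl group is bonded to none of the reacting atoms.

Each product is an allenyl sulfone: C7, C5 and C8 form the allene, with C8 as its methylene end, and C7 holds the aryl group and a sulfone whose sulfur S3 has its methyl group and two doubly bonded oxygens.

A barrier means, for both members, the height above the reactant at its lowest located minimum; both levels use one set of geometries, optimised at B3LYP-D3(BJ)/def2-SVP; no lower barrier is named where the two lie within 1.0 kcal/mol; the barriers are given in electronic energy, in the gas phase.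

The barriers at M06-2X/def2-TZVP are 30.4 kcal/mol for the 4-acetylphenyl member and 32.3 kcal/mol for the phenyl member: the 4-acetylphenyl member has the lower barrier, by 1.9 kcal/mol.

The 4-acetylphenyl member comes to a barrier of 27.1 kcal/mol at ωB97M-V/def2-TZVP, the phenyl member to one of 28.6 kcal/mol: the two lie 1.5 kcal/mol apart, and the 4-acetylphenyl member has the lower barrier.

The barriers move by -3.3 kcal/mol for the 4-acetylphenyl member and by -3.7 kcal/mol for the phenyl member between M06-2X/def2-TZVP and ωB97M-V/def2-TZVP; the phenyl member's barrier less the 4-acetylphenyl member's makes a gap of +1.9 kcal/mol before the change and of +1.5 kcal/mol after, a move of 0.4 kcal/mol.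

Across 39 counted pairs of 33 reactions in this class, the median size of a barrier's move is 2.6 kcal/mol, that of a gap's move 0.2 kcal/mol; 0.8 kcal/mol or less is the move of eight gaps in ten; counted over the 16 pairs whose gap is called at M06-2X/def2-TZVP: the same order at ωB97M-V/def2-TZVP in 13, the other order in none, too close to call in 3; the count takes in this pair too.

As for a further pair of this class, take the gap at M06-2X/def2-TZVP as the estimate of the gap at ωB97M-V/def2-TZVP, usually to within 0.8 kcal/mol; a single barrier is another matter: its median move, 2.6 kcal/mol, is at least twice the gap's, 0.2 kcal/mol; none of these numbers says how accurate either level is.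

This pair's gap moves by 0.4 kcal/mol, within the allowance of 0.8 kcal/mol; the order of the two holds, with the 4-acetylphenyl member the lower at M06-2X/def2-TZVP as at ωB97M-V/def2-TZVP.

How often such an estimate holds was counted on some computed cases of the class; for further cases it may hold less often.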